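The step `CC(C)(C)O[C:5]1=[C:1](Cl)[CH2:9][N:6]=[N:2][CH2:7]1>>CC(C)(C)O[C:5]([C:1](Cl)=[CH2:9])=[CH2:7].[N:6]#[N:2]` needs two bonds broken, C9-N6 and C7-N2. Three bonds gain order from what is already there: C9-C1 and C5-C7 rise to double bonds and N2-N6 rises to a triple bond, while C1-C5 drops to a single bond.

Look at the reactant as a chemist draws it: `CC(C)(C)O[C:5]1=[C:1](Cl)[CH2:9][N:6]=[N:2][CH2:7]1` is a six-membered ring of four carbons and two nitrogens. C5 carries the tert-butoxy group through its oxygen and C1 carries the chlorine, and these two carbons share the ring's carbon-carbon double bond. C9 and C7 are the two methylene carbons, C9 attached to C1 and C7 attached to C5. Each methylene carbon also holds one nitrogen, C9 on N6 and C7 on N2, and N6 and N2 share the ring's other double bond.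

Take away C9-N6 and C7-N2 and the ring comes apart into two fragments. One fragment is the pair N2 and N6, which leaves as `N#N`. The other is the four-carbon chain C9, C1, C5, C7, drawn as the diene `[CH2:9]=[C:1](Cl)[C:5](=[CH2:7])OC(C)(C)C`. In the reactant the carbon-carbon double bond stands in the middle of that chain, at C1-C5. In the diene the two double bonds stand at its ends, C9-C1 and C5-C7. The chlorine stays on C1 and the tert-butoxy group stays on C5, and no bond to either of them changes. Each methylene carbon keeps its two hydrogens and ends as a methylene end of the diene.

How high is the barrier to losing the nitrogen molecule?

Energies are electronic, at B3LYP-D3(BJ)/def2-SVP; the barrier is counted from the minimum at the reactant end of the path; each number in a solvent rests on single points at the gas-phase geometries and is set against the gas phase; 0.5 kcal/mol or less counts as about the same. In the calculation the step has a barrier of 10.7 kcal/mol in the gas phase. Acetonitrile raises the barrier by 1.7 kcal/mol in the conductor-like model and raises it by 2.5 kcal/mol in SMD. Toluene raises the barrier by 1.0 kcal/mol in the conductor-like model and raises it by 1.5 kcal/mol in SMD. In the conductor-like model the barrier comes out 0.7 kcal/mol higher in acetonitrile than in toluene. Of the two products, the diene keeps every substituent of the ring, and the nitrogen molecule carries none. Charges are IAO charges. The labelled atoms are the ring carbons C1, C5, C7 and C9 and the ring nitrogens N2 and N6; at them C9-N6 and C7-N2 break, C9-C1 and C5-C7 rise to double bonds, N2-N6 rises to a triple bond and C1-C5 drops to a single bond. The labelled atoms bear about as much charge, whatever its sign, at the transition state as at the reactant end of the path. Of every 100 steps computed alike whose labelled atoms bear about as much charge, signs aside, at the transition state, acetonitrile in the conductor-like model lowers the barrier in 51, leaves it about the same in 33 and raises it in 16: this step is one of the 16 with the higher barrier; in SMD acetonitrile raises this step's barrier.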